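`C[N:7]=[N+:6]=[N-:3].CCC(=O)/[CH:5]=[CH:1]\C`

Reading the drawing: C5 carries the ketone carbonyl group, C1 carries a methyl group, and a double bond joins the two. On the azide, N7 carries a methyl group, N6 is the central nitrogen with the formal plus charge, and N3 is the bare terminal nitrogen with the formal minus charge. The whole step as drawn: `C[N:7]=[N+:6]=[N-:3].CCC(=O)/[CH:5]=[CH:1]\C>>CCC(=O)[C@H:5]1[N:7](C)[N:6]=[N:3][C@H:1]1C`. As drawn, from left to right, this step is a 1,3-dipolar cycloaddition of an azide to an alkene. N7-C5 and N3-C1 are the two new bonds, and C5-C1 and N6-N7 each drop to a single bond. The product holds a five-membered ring.

How high should the barrier be? The forecaster reasoned that the ketone would pull down the alkene's unoccupied orbital and speed the addition relative to a plain alkene. It thought that azide additions to simple alkenes would still be slow by nature. The forecaster expected the methyl group on C1 to get in the way of the incoming N3. It concluded that the barrier would stay close to that of an unsubstituted partner.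

And the overall energy? The forecaster argued that trading two pi bonds for two new sigma bonds to nitrogen would be strongly downhill. It expected the cost of the new ring to give part of that back. It also expected a cost from the lost conjugation at C5 and from the methyl and acyl groups meeting on neighbouring carbons.

The setting, unless another is named: electronic energy, ωB97M-V/def2-TZVP//B3LYP-D3(BJ)/def2-SVP, the gas phase, with a barrier measured from the separated molecules. The calculation gives a barrier that comes to 19.1 kcal/mol in electronic energy above the separated molecules at ωB97M-V/def2-TZVP//B3LYP-D3(BJ)/def2-SVP in the gas phase. The blind forecast of 19.0 kcal/mol for the barrier in electronic energy above the separated molecules at ωB97M-V/def2-TZVP//B3LYP-D3(BJ)/def2-SVP in the gas phase lies 0.1 kcal/mol under the calculated value and counts as a hit.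

Where the count starts is a choice of its own. The two partners also form a complex at the reactant end of the path, and this minimum is a second zero. That zero comes with a barrier that comes to 23.8 kcal/mol in electronic energy above the complex of the two partners at ωB97M-V/def2-TZVP//B3LYP-D3(BJ)/def2-SVP in the gas phase. The geometry's own level has a gap between the two zeros as well. Counted from the complex of the two partners the barrier in electronic energy at B3LYP-D3(BJ)/def2-SVP in the gas phase is 6.6 kcal/mol higher than counted from the separated molecules. One caution: in a basis of this size each partner borrows the other's basis functions once the two are close, which lowers the complex and the transition state by a few kcal/mol against the separated molecules (basis-set superposition).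

Next, the structures stay put and only the level changes. Level after level on the same structures (the saddle point and the minima on both sides, from B3LYP-D3(BJ)/def2-SVP), the barrier in electronic energy above the separated molecules in the gas phase reads 13.9 kcal/mol at B3LYP-D3(BJ)/def2-SVP, 12.3 kcal/mol at B3LYP-D3(BJ)/6-31G(d), 17.3 kcal/mol at B3LYP-D3(BJ)/def2-TZVP, 13.7 kcal/mol at PBE0-D3(BJ)/def2-SVP and 19.1 kcal/mol at ωB97M-V/def2-TZVP. One shift at a time: in electronic energy in the gas phase, the change from B3LYP-D3(BJ)/def2-SVP to B3LYP-D3(BJ)/6-31G(d)//B3LYP-D3(BJ)/def2-SVP lowers the barrier, counted from the separated molecules, by 1.6 kcal/mol. Next, in electronic energy in the gas phase, the change from B3LYP-D3(BJ)/def2-SVP to B3LYP-D3(BJ)/def2-TZVP//B3LYP-D3(BJ)/def2-SVP raises the barrier, counted from the separated molecules, by 3.4 kcal/mol. With the other functional, in electronic energy in the gas phase, the change from B3LYP-D3(BJ)/def2-SVP to PBE0-D3(BJ)/def2-SVP//B3LYP-D3(BJ)/def2-SVP moves the barrier, counted from the separated molecules, by 0.2 kcal/mol: the two values count as about the same.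

Now, where the step leads. The path ends with a reaction energy of -23.9 kcal/mol in electronic energy between the minima at the two ends of the path at ωB97M-V/def2-TZVP//B3LYP-D3(BJ)/def2-SVP in the gas phase. The geometry's level shows a reaction energy of -17.3 kcal/mol in electronic energy between the minima at the two ends of the path at B3LYP-D3(BJ)/def2-SVP in the gas phase. The separate molecules give a reaction energy of -30.3 kcal/mol in electronic energy between the separate, relaxed molecules of the two sides at ωB97M-V/def2-TZVP//B3LYP-D3(BJ)/def2-SVP in the gas phase. The blind forecast of -29.0 kcal/mol for the reaction energy in electronic energy between the separate, relaxed molecules of the two sides at ωB97M-V/def2-TZVP//B3LYP-D3(BJ)/def2-SVP in the gas phase lies 1.3 kcal/mol over the calculated value and counts as a hit.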